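In `CC[N+:2](=[CH2:6])[O-:1]` the nitrogen N2 carries an ethyl group and stands between the oxygen O1 and the methylene end C6, to which it is drawn with a double bond. N2 bears a formal positive charge and O1 a formal negative one. In `CCC/[CH:5]=[CH:9]\C` the double bond joins C5, which carries a propyl group, to C9, which carries a methyl group, and the two groups are drawn on the same side of that bond. Each of these two carbons keeps one hydrogen, whereas C6 has two. Written with these labels, the step is `CC[N+:2](=[CH2:6])[O-:1].CCC/[CH:5]=[CH:9]\C>>CCC[C@H:5]1[O:1][N:2](CC)[CH2:6][C@H:9]1C`. As drawn, from left to right, this step is a 1,3-dipolar cycloaddition of a nitrone to an alkene.

Two bonds form, C6-C9 and O1-C5: the methylene end joins the methyl-bearing carbon, and the oxygen joins the propyl-bearing carbon. C6-N2 drops to a single bond, and C9-C5 drops to a single bond. The product as drawn is a ring of five atoms, running O1, N2, C6, C9, C5 and back to O1, with the ethyl group still on N2. The formal charges are gone from N2 and O1, and C5 and C9 are now stereocentres. All atoms of both reactants stay in the one product. The transition state of this path has the exo shape, with the methyl group as the reference group.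

For the energies, here the level is B3LYP-D3(BJ)/def2-SVP in the gas phase, energies are told in electronic energy and a barrier is measured from the complex of the two partners, save where something else is named. For the bonds, bond orders are Wiberg bond orders in the IAO basis and charges are IAO charges. Where along the stretch of changing bonds does the transition state lie? The transition state is reached at 47% of the stretch of the path in which the bonds change. The bonds to look at there are C6-C9 and O1-C5, and 47% into the stretch of the path in which the bonds change, the electronic energy at B3LYP-D3(BJ)/def2-SVP in the gas phase stands at 14.9 kcal/mol above the complex of the two partners; C6-C9 is 2.15 Å long (bond order 0.39), O1-C5 is 2.19 Å long (0.31). How high is that transition state? The climb comes out as a barrier of 14.9 kcal/mol in electronic energy above the complex of the two partners at B3LYP-D3(BJ)/def2-SVP in the gas phase. Beside it stands a barrier of 18.0 kcal/mol in electronic energy above the complex of the two partners at ωB97M-V/def2-TZVP//B3LYP-D3(BJ)/def2-SVP in the gas phase. How far have the forming bonds come by that point? The two forming bonds have made 37% of their change in bond order at the transition state, on average: by that measure (under 40% early, over 60% late) it is early; where it lies on the way, in per cent of the stretch, is another measure. Along the path the bonds change in one stage.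

Past the saddle point, C6-C9 and O1-C5 remain the bonds to look at, and 73% into the stretch of the path in which the bonds change, the electronic energy at B3LYP-D3(BJ)/def2-SVP in the gas phase stands at 4.0 kcal/mol above the complex of the two partners; C6-C9 is 1.79 Å long (bond order 0.79), O1-C5 is 1.95 Å long (0.61). At 73% of that stretch the path is not yet at its end: the energy there lies 27.3 kcal/mol above the minimum at the product end of the path. The calculation gives a reaction energy that comes to -23.3 kcal/mol in electronic energy between the minima at the two ends of the path at B3LYP-D3(BJ)/def2-SVP in the gas phase.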